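How high is the barrier when this ring alcohol gives off dihydrogen, and what margin do I keep on a further step of its kind?

Let us start from the drawing, `COC[C@H]1C[C@H:5]1[OH:3]>>COC[C@H]1C[C:5]1=[O:3].[H][H]`: C5 is a carbon of a three-membered ring, and it bears a hydroxyl group, O3 with its hydrogen H3, and a hydrogen of its own, H5. Its two neighbours in the ring are a methylene carbon and a carbon that carries a methoxymethyl group.

A hydrogen-hydrogen bond forms, a carbon-hydrogen bond breaks, a hydrogen-oxygen bond breaks and a carbon-oxygen single bond becomes a double bond: this step and the other members of its class, steps that start from one molecule, taken from two public data sets and computed anew, share this pattern of bonds. For the class it counts which bonds change and which of them share an atom, nothing else in the molecule; no member has more than 9 non-hydrogen atoms.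

Now take the step atom by atom. The reactant is `COC[C@H]1C[C@H:5]1[OH:3]`, a neutral molecule with a secondary alcohol carbon at C5 and an ether oxygen in its side chain. O3 carries nothing beyond C5 and H3. The two hydrogens that react stand on neighbouring atoms, one on each end of C5-O3. The C5-H5 bond breaks, the O3-H3 bond breaks, the H5-H3 bond forms, and C5-O3 rises to a double bond. At the saddle point C5, O3, H3 and H5 form a ring of four atoms. One molecule goes in and two come out, and no formal charge stands anywhere in the drawing. C5 is drawn as a stereocentre in the reactant and has lost that mark in the product. What is new in `COC[C@H]1C[C:5]1=[O:3]` is the ketone: C5 now bears O3 through a double bond and has no hydrogen, and H3 and H5 make up `[H][H]`.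

B3LYP-D3(BJ)/def2-SVP for energies, geometries and harmonic frequencies alike, an ideal gas at 298.15 K and 1 atm; in this class one molecule passes through the saddle point, and barriers count from the minimum at the reactant end of the path. To the electronic barrier are added the changes in zero-point energy and thermal enthalpy and the entropy term, which is minus the temperature times the change in entropy. In free energy the barrier of this step reads 88.2 kcal/mol, in electronic energy 94.9 kcal/mol: they differ by the correction, -6.7 kcal/mol. -0.3 kcal/mol is the entropy term by itself: translation and nearly all rotation of the single molecule carry through to the saddle point unchanged. Among 102 steps of this class the correction runs from -6.9 kcal/mol to -5.4 kcal/mol in four cases of five, with -5.9 kcal/mol as its median; the step told here lies inside that range. Taking 5.9 kcal/mol off the electronic barrier of each of these steps gave the one in free energy to within 1.0 kcal/mol in at least four cases in five: the margin to keep. Here: 94.9 kcal/mol less 5.9 kcal/mol leaves 89.0 kcal/mol, against 88.2 kcal/mol computed: 0.8 kcal/mol apart, inside the margin.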